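The bonds to be made in `O[CH:7]=[O:8].O=[CH:2][OH:5]>>O[CH2:7][OH:8].O=[C:2]=[O:5]` are C7-H2 and O8-H5, and the bonds to be broken are H2-C2 and O5-H5. The steps classed with this one are steps that start from two molecules, taken from a public data set and computed anew; they share one pattern of bonds with it: a carbon-hydrogen bond forms, a hydrogen-oxygen bond forms, a carbon-hydrogen bond breaks, a hydrogen-oxygen bond breaks, a carbon-oxygen single bond becomes a double bond and a carbon-oxygen double bond becomes a single bond. Membership goes by the changing bonds and by which of them share an atom, not by what else the molecules bear; the largest member has 9 non-hydrogen atoms.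

What are the two molecules? Both are formic acid, and the step gives each its own part. In one, C7 carries a hydrogen and a hydroxyl group and is double-bonded to O8. In the other, C2 carries H2, a doubly bonded oxygen and O5, and O5 carries H5.

Which molecule gives and which takes? The molecule with C2 gives up both hydrogens, one from carbon and one from oxygen. The molecule with C7 takes them, one on carbon and one on oxygen.

What happens to the carbon-oxygen bonds? C2-O5 rises to a double bond, and C7-O8 drops to a single bond.

Which atoms take part at the saddle point? There C7, H2, C2, O5, H5 and O8 form a ring of six atoms.

What is new in the products? C2 now bears two doubly bonded oxygens, as carbon dioxide. C7 now bears two hydroxyl groups and two hydrogens, as methanediol, with the former H5 on O8.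

The geometries come from B3LYP-D3(BJ)/def2-SVP; the barriers, electronic energies in the gas phase, count from the separated molecules.

The barrier of this step: 32.1 kcal/mol at B3LYP/def2-SVP; 29.2 kcal/mol at B3LYP-D3(BJ)/def2-SVP; the move, -2.9 kcal/mol. Its class, 30 steps computed alike, has a median of -4.2 kcal/mol for that change, with eight of ten from -5.1 kcal/mol to -3.3 kcal/mol: this step lies over the upper end of that span. Add the class's median to a barrier at B3LYP/def2-SVP: in eight of ten or more of these steps the sum lay within 0.9 kcal/mol of the barrier at B3LYP-D3(BJ)/def2-SVP; on a next step of the class allow for as much. With nothing added this step's barrier at B3LYP/def2-SVP lies 2.9 kcal/mol from the one at B3LYP-D3(BJ)/def2-SVP; the class's median brings it to 27.9 kcal/mol, which is 1.3 kcal/mol off: outside the allowance. This step belongs to the 30 steps counted. On the same geometries the more reliable ωB97M-V/def2-TZVP gives this step a barrier of 39.1 kcal/mol.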